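The ring of atoms in which the bonds change can be picked out of `C[C:3]#[N+:5][O-:2].C[C:1](C)=[N:9]C(F)(F)F>>C[C:3]1=[N:5][O:2][C:1](C)(C)[N:9]1C(F)(F)F`: at the saddle point C3, N5, O2, C1 and N9 make a ring of five atoms. The step drawn here, read from left to right, is a 1,3-dipolar cycloaddition of a nitrile oxide to an imine.

Take the molecules one at a time. The nitrile oxide `C[C:3]#[N+:5][O-:2]` brings three of the ring atoms. C3 is joined to N5 by a triple bond, and N5 is joined to O2 by a single bond. N5 bears a formal plus charge and O2 a formal minus charge. C3 carries a methyl group.

The imine `C[C:1](C)=[N:9]C(F)(F)F` brings the other two ring atoms. C1 and N9 are joined by a double bond. C1 carries two methyl groups. N9 carries a trifluoromethyl group, whose carbon holds three fluorine atoms, and there is no hydrogen on N9.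

Now the product, `C[C:3]1=[N:5][O:2][C:1](C)(C)[N:9]1C(F)(F)F`. Going round its ring from C3, the atoms run C3, N5, O2, C1, N9 and back to C3. That ring has five atoms, two carbons, two nitrogens and one oxygen, and the molecule carries no formal charges.

Reading the two sides against each other gives the changes. Two bonds form. C3-N9 is a new bond, from the carbon of the nitrile oxide to the nitrogen of the imine. O2-C1 is a new bond, from the oxygen of the nitrile oxide to the carbon of the imine. These two close the ring between them. C3-N5, a triple bond in the nitrile oxide, stands as a double bond in the product. N9-C1 drops to a single bond. N5-O2 is drawn as a single bond on both sides, and the formal charges on N5 and O2 are gone from the product.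

Look again at what the reacting atoms bear in the product. C3 has its methyl group, the double bond to N5 and the single bond to N9. C1 has four single bonds, to its two methyl groups, to O2 and to N9. N9 has three single bonds, to C3, to C1 and to the carbon of the trifluoromethyl group, which therefore stands on the ring between C3 and C1.

How far have C3-N9 and O2-C1 come at the saddle point, and where does that place this step among others of its class?

Counted from the complex of the two partners, the energies are electronic, at B3LYP-D3(BJ)/def2-SVP in the gas phase; how far a bond has come is measured by the share made of its change in Wiberg bond order from end to end of the path. This step's barrier is 16.6 kcal/mol and its reaction energy -29.8 kcal/mol. The saddle point has C3-N9 at 2.10 Å (bond order 0.30) and O2-C1 at 2.16 Å (bond order 0.26). The 43 steps of its class, computed alike, have a median of 24% for how far the two forming bonds have come at the saddle point, and eight of ten lie between 20% and 27%; here it is 29% on the mean: this step lies over the upper end of that span. These steps split at their median reaction energy, -33.2 kcal/mol: the more downhill half has its saddle points at a median of 23%, the other half at 25%: in this class the bonds have come less far at the saddle points of the more downhill steps; this step is of the less downhill half. Beside two other classes computed alike, from the most downhill on, each with its median reaction energy and the median of how far the bonds have come at its saddle points: 66 steps of the kind a 1,3-dipolar cycloaddition of a nitrile oxide to a nitrile: -52.6 kcal/mol, 21%; this step's own class, 43 steps: -33.2 kcal/mol, 24%; 138 steps of the kind a [1,5]-sigmatropic shift of an acyl group around a cyclopentadiene ring: -1.4 kcal/mol, 50%. Eight of ten or more of the steps of this step's class keep within 4 points of its median; allow for as much on a next step of the class; less far the more downhill that next step is.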